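A: Here is the step as drawn: `C([CH:8]CS(c1ccc(cc1)NC(c1ccc(Br)cc1)=O)(=O)=O)c1c2c([nH]c1)cccc2.[CH2:2]=[CH:9]C#N>>C([CH:9][CH2:2][C@H:8](CS(=O)(c1ccc(NC(=O)c2ccc(cc2)Br)cc1)=O)Cc1c2ccccc2[nH]c1)#N`. One new bond forms, C8-C2, and none breaks.

B: Does anything else change at C2?

A: Yes. C2-C9 is a double bond in the acrylonitrile and falls to a single bond in the product.

B: What sits on the reacting atoms?

A: In the substrate, C8 is the radical carbon. It bears one hydrogen and two methylene groups: one joined to the sulfonyl group, the other joined to the indole ring. In the acrylonitrile, C2 is the methylene end of the alkene, and C9 bears one hydrogen and the cyano group. In the product, C9 is the radical carbon, next to the cyano group.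

B: How do you class that?

A: In kind, the step is an addition of a carbon radical to an alkene that bears an acceptor group.

B: Then three things are open. How close are C8 and C2 in the transition structure? How much has C2-C9 changed there? And how large is the barrier?

A: For the new bond, the calculation shows C8-C2 measuring 2.26 Å at the saddle and C8-C2 measuring 1.53 Å in the path's last minimum.

B: And the alkene bond?

A: For that one, the optimised structures have C2-C9 at 1.33 Å at the path's start, C2-C9 measuring 1.36 Å at the saddle and C2-C9 measuring 1.49 Å at the product end.

B: Now the energies. What do they rest on?

A: OrbMol v2 (a neural network potential) produced both energies and geometries. For the numbers here, barriers start from the complex of the two partners, as gas-phase electronic energy.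

B: How high is it, then?

A: The addition of C8 to C2 has a barrier that comes to 13.9 kcal/mol. A single arrangement and conformer of the partners was followed, and a lower one is not ruled out.

B: And where does the step finish?

A: The calculation puts it at a reaction energy of -19.2 kcal/mol from one end of the path to the other. The potential imitates ωB97M-V in def2-TZVPD.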